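`c1c(c([C@H](Nc2ncccc2)c2c3ccccc3[nH]c2C)ccc1)[O-:4].C=C[CH2:2][Br:7]`

How high is the barrier for moving C2 from Br7 onto O4? Look at the reaction as drawn: `c1c(c([C@H](Nc2ncccc2)c2c3ccccc3[nH]c2C)ccc1)[O-:4].C=C[CH2:2][Br:7]>>c1cnc(N[C@@H](c2ccccc2[O:4][CH2:2]C=C)c2c([nH]c3ccccc32)C)cc1.[Br-:7]`. The step is a displacement of halide from an alkyl halide by an aryloxide.

Begin with the structures. In the substrate, O4 carries the negative charge and sits on a benzene ring. The neighbouring ring carbon bears a saturated carbon, and that carbon also holds an amino nitrogen joined to a pyridine ring and an indole with a methyl group. In the allyl bromide, C2 is a methylene carbon with Br7 on one side and a vinyl group on the other. What has to change? O4-C2 forms and C2-Br7 breaks. The pyridine and the indole are bystanders in the drawing: no bond to either of them changes.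

So what do you need to ask? How stretched is the carbon-bromine bond at the transition state, how close is the oxygen, and which partner gives up charge?

In the reactant you find a C2-Br7 length of 1.97 Å at the reactant end of the path. The transition state has 2.08 Å for O4-C2 and 2.42 Å for C2-Br7 in the transition state, and in the product you find O4-C2 measuring 1.44 Å at the end of the path.

How do the three atoms line up at the transition state? The computed structure has an angle O4-C2-Br7 of 170° at the saddle point.

How much bonding does each of the two bonds carry there? For that you need a measure: the charges and the Wiberg bond orders are from GFN2-xTB. The saddle point shows an O4-C2 bond order of 0.31 at the transition state and a C2-Br7 bond order of 0.48.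

Where does the charge go? The substrate has given up charge at the transition state, and the allyl bromide has taken up charge at the saddle point.

Now back to the question you began with. Both energies and geometries were taken from a neural network potential, OrbMol v2. One convention for the number: the measure is gas-phase electronic energy, from the complex of both partners, unless said otherwise. For this step, the computation shows a barrier that comes to 13.3 kcal/mol. The barrier comes from a single starting conformer. The potential was trained to match ωB97M-V with def2-TZVPD.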